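On seeing `[H]/N=[C:4](/[O:8][C:3](C)=O)[C:7](N)=O>>C[C:3](=O)[C:7](N)=O.N=[C:4]=[O:8]`, the forecaster thought of an acetyl group migrating while the molecule falls apart. The structures can be read atom by atom. C3 is the carbonyl carbon of the acetyl group and is bonded to O8. O8 is in turn bonded to C4, which carries the imino nitrogen and also the amide carbon C7. On the left of the arrow C3 and C7 are separated by O8 and C4, while on the right they are directly bonded in `C[C:3](=O)[C:7](N)=O`. C4 and O8 leave with the imino nitrogen as `N=[C:4]=[O:8]`. Three bonds form or break: C3-C7 forms, C4-C7 breaks and C3-O8 breaks. In the drawn fragment C4-O8 rises to a double bond. The reacting atoms C3, O8, C4 and C7 form a ring of four atoms at the transition state.

The forecaster reasoned that such a four-membered array aligns orbitals poorly for overlap, and it expected a costly passage for that reason. It expected this cost to stand even though the cumulated fragment and the conjugated dicarbonyl should both be well stabilised. The amide nitrogen on C7 was thought to donate into its carbonyl and to make C7 a reluctant electrophile. That reluctance should add to the cost of bringing C3 toward C7. The imino nitrogen on C4 was thought to help by pushing electron density into the departing fragment, while C4 should rehybridise toward the linear cumulene. From these effects the forecaster inferred one figure for the barrier. For C3-C7 the forecaster pictured a nonbonded contact closing toward an ordinary single-bond length, and it expected the bond to be still some way from that final value at the transition state. The forecaster assumed that C3-O8 would stretch from an ester length by a moderate amount. The forecaster concluded that a forming bond still long and a breaking bond only moderately stretched should put the transition state roughly midway along the path.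

As for the shape of the path, the path has a single stage. Unless something else is named, an energy here is an electronic energy at B3LYP-D3(BJ)/def2-SVP in the gas phase, and a barrier is counted from the minimum at the reactant end of the path. Overall, the calculation gives a -8.4 kcal/mol reaction energy in electronic energy between the minima at the two ends of the path at B3LYP-D3(BJ)/def2-SVP in the gas phase. The climb comes to a 66.0 kcal/mol barrier in electronic energy above the minimum at the reactant end of the path at B3LYP-D3(BJ)/def2-SVP in the gas phase. The blind forecast of 42.0 kcal/mol for the barrier in electronic energy above the minimum at the reactant end of the path at B3LYP-D3(BJ)/def2-SVP in the gas phase came out 24.0 kcal/mol too low.

The geometry begins with the new bond. Next to C3-C7 measuring 1.55 Å at the product end of the path, the optimised structure has C3-C7 measuring 2.05 Å at the transition state. The forecast of 2.05 Å for C3-C7 came out exactly right, which counts as a hit. The bond from the acetyl carbon to its oxygen comes next. It starts from C3-O8 measuring 1.37 Å at the reactant end of the path and arrives at C3-O8 measuring 1.82 Å at the transition state. The forecast of 1.85 Å for C3-O8 came out 0.03 Å too long, which counts as a hit. The remaining breaking bond runs from C4-C7 measuring 1.53 Å at the reactant end of the path to C4-C7 measuring 1.97 Å at the transition state. C3-C7 at the transition state, 2.05 Å, is longer than C4-C7, 1.97 Å.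

The next measure is bond order, and with it charge. The bond orders are of Wiberg's kind, in the IAO basis and the charges are IAO charges. The new link carries a C3-C7 bond order of 0.32 at the transition state. The bond order of C4-C7 at the transition state, 0.38, and that of C3-O8, 0.37, are about the same. The link between the iminol carbon and its oxygen shows a C4-O8 bond order of 1.41 at the transition state. The two ends of the departing acetyl link come next. In the acetyl group the calculation pairs C3 with a charge of 0.54 e at the reactant end of the path with C3 with a charge of 0.45 e at the transition state. At the oxygen end it pairs O8 with a charge of -0.31 e at the reactant end of the path with O8 with a charge of -0.40 e at the transition state.

How far each bond has come can be put on one scale. C3-C7 stands at 36% of its change in bond order, C4-C7 stands at 58% of its change in bond order, and C3-O8 stands at 63% of its change in bond order. At the transition state, C3-O8 is further along than C3-C7. The three forming and breaking bonds have made 52% of their change in bond order on average at the transition state, with a synchronicity of 0.84 at the transition state. The remaining question is the position of the transition state on its path. The blind forecast that the transition state would be central holds: this is a central transition state.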